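Look at the ring before you do anything else. The reactant `C[c:2]1o[c:8](N)[c:3](O)[c:6]1N` is a five-membered ring of one oxygen and four carbons. C2 carries a methyl group and is bonded to the ring oxygen. C8 carries an amino group and is bonded to the same oxygen. C3 bears a hydroxyl group, C6 bears the second amino group, and these two carbons are neighbours on the side of the ring opposite the oxygen.

What has to happen? In the product `C[C:2]12O[C:8]1(N)[C:3](O)=[C:6]2N` a new bond, C8-C2, forms across the ring. C2, C8 and the oxygen then make a three-membered ring, and C2, C8, C3 and C6 make a four-membered ring fused to it. As drawn, C8-C3 drops to a single bond, C3-C6 rises to a double bond, and C2-C6 drops to a single bond.

What would you say from the drawings alone? A forecaster who saw only the structures reasoned that the reactant gives up its delocalized ring and that the product buys two small fused rings in exchange. It reasoned that the donor groups could soften this cost only slightly. The forecaster concluded that the product should lie high in energy, so the transition state should look like the product and come late. It expected a high barrier, and it expected a single bond-forming motion with no intermediate.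

Now walk the path from the reactant end. Two conventions come ahead of the numbers. On the energies, what follows is electronic energy at B3LYP-D3(BJ)/def2-SVP in the gas phase wherever nothing else is named, with each barrier counted from the minimum at the reactant end of the path. On the bonds, the bond orders are of Wiberg's kind, in the IAO basis.

Where do C2 and C8 stand near the start of the stretch? The calculation gives this answer for the pair: 8% into the stretch of the path in which the bonds change, the electronic energy at B3LYP-D3(BJ)/def2-SVP in the gas phase stands at 74.9 kcal/mol above the minimum at the reactant end of the path; C8-C2 is 2.04 Å long (bond order 0.19).

How high is the top? The calculation gives a barrier of 77.2 kcal/mol in electronic energy above the minimum at the reactant end of the path at B3LYP-D3(BJ)/def2-SVP in the gas phase. Beside it stands a barrier of 76.6 kcal/mol in electronic energy above the minimum at the reactant end of the path at ωB97M-V/def2-TZVP//B3LYP-D3(BJ)/def2-SVP in the gas phase. On the height of the barrier: the blind forecast of 68.0 kcal/mol for the barrier in electronic energy above the minimum at the reactant end of the path at B3LYP-D3(BJ)/def2-SVP in the gas phase came out 9.2 kcal/mol too low.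

Where on the path is that top? By the calculation, the transition state comes at 34% of the stretch of the path in which the bonds change. On the position of the transition state: the blind forecast that the transition state would be late does not hold: judged by how far the bond changes have come, the transition state is early.

Move on past the top and keep your eye on the same two carbons and on the energy. Toward the product end, 77% into the stretch of the path in which the bonds change, the electronic energy at B3LYP-D3(BJ)/def2-SVP in the gas phase stands at 68.8 kcal/mol above the minimum at the reactant end of the path; C8-C2 is 1.59 Å long (bond order 0.75).

One question is left: do the bond changes come in one go or in separate episodes? On the shape of the path: the blind forecast that the path would run in one stage holds: along the path the bonds change in one stage.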